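The bonds at stake can be read from the labels on `O=C1CC[N+:3](=[CH2:6])[N-:2]1` and `C[C:7]#[C:9]c1ccco1`: C6 and N2 each have to take up a new bond to the alkyne, C6-N3 has to drop to a single bond, and C7-C9 has to go from a triple to a double bond. The ring partner is worth reading slowly. It is a five-membered ring with a carbonyl group and two neighbouring nitrogens, one drawn with a positive charge and the other with a negative charge. N3 carries the positive charge and the double bond out to the methylene carbon C6. N2 carries the negative charge and stands next to the carbonyl carbon. Those two atoms, C6 and N2, are the ends that take up the new bonds, with N3 between them. The other partner is an alkyne with a methyl group on C7 and a furan ring on C9.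

The drawing leaves two ways of pairing these ends. On path 2, C6 bonds to C9 and N2 bonds to C7: `O=C1CC[N+:3](=[CH2:6])[N-:2]1.C[C:7]#[C:9]c1ccco1>>C[C:7]1=[C:9](c2ccco2)[CH2:6][N:3]2CCC(=O)[N:2]21`. The furan ring then stands on the carbon attached to the methylene group, and the methyl group on the carbon attached to N2. On path 1 the pairing is crossed, with C6 bonding to C7 and N2 bonding to C9: `O=C1CC[N+:3](=[CH2:6])[N-:2]1.C[C:7]#[C:9]c1ccco1>>C[C:7]1=[C:9](c2ccco2)[N:2]2C(=O)CC[N:3]2[CH2:6]1`. There the furan-bearing carbon ends up on N2. In both products the formal charges are gone, and the two are different compounds with the same formula. Anyone planning this ring closure has two questions. How high is the barrier on each path? And how do the two transition states differ in the way the new bonds are forming?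

A word on terms comes in useful here: by bond order is meant the Wiberg bond order in the IAO basis, at B3LYP-D3(BJ)/def2-SVP. Start with the pairing of C6 with C9. The calculation locates a saddle point with 2.18 Å for C6-C9 and 2.32 Å for N2-C7 at the transition state of path 2. How far have those two bonds come? On average the two forming bonds stand at 27% of their change in bond order.

Now the crossed pairing. The bonds in this structure are different ones, with C6 meeting the methyl-bearing carbon and N2 meeting the furan-bearing carbon. Here the optimised structure has 2.09 Å for C6-C7 and 2.53 Å for N2-C9 at the transition state of path 1. And the progress in bond order? On average the two forming bonds stand at 28% of their change in bond order.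

Both paths start from the same two molecules, and the next thing to ask is how high each barrier stands. Energies are given in electronic energy at ωB97M-V/def2-TZVP//B3LYP-D3(BJ)/def2-SVP in the gas phase and a barrier is counted from the separated molecules, unless something else is named. Setting the two routes side by side, from path 1 to path 2 the barrier in electronic energy above the separated molecules at ωB97M-V/def2-TZVP//B3LYP-D3(BJ)/def2-SVP in the gas phase goes down by 4.4 kcal/mol, from 12.0 kcal/mol to 7.6 kcal/mol. On these numbers, path 2 is favoured over path 1, of the paths computed.

What separates the two saddle points? Take the progress of the new bonds in the two structures: the mean share of their change in bond order that the two forming bonds have made at the transition state of path 1, 28%, and that at the transition state of path 2, 27%, are about the same. How evenly do the two new bonds grow in each structure? The synchronicity at the transition state of path 2, 0.80, is larger than that at the transition state of path 1, 0.64. On the crossed route the question can be put bond by bond: which of the two has come further? At the transition state of path 1, C6-C7 is further along than N2-C9. Where on the way from start to product do the saddle points lie? The transition state is early in both paths.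

The end points deserve a look too, with the same new ring in both products and the furan ring on different carbons. How do they compare? The reaction energy in electronic energy between the separate, relaxed molecules of the two sides at ωB97M-V/def2-TZVP//B3LYP-D3(BJ)/def2-SVP in the gas phase on path 1, -56.4 kcal/mol, is higher than that on path 2, -61.2 kcal/mol.

One last look goes back to the barriers, this time with the method that supplied the geometries. The barrier in electronic energy above the separated molecules at B3LYP-D3(BJ)/def2-SVP in the gas phase on path 2, 2.9 kcal/mol, is lower than that on path 1, 6.0 kcal/mol.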